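`Clc1ccc([CH:9]=[N+:4]=[N-:5])cc1.C1CC1[C:8]#[CH:6]`

One position varies in this series: the group on C8. Four groups are tried there: cyclopropyl, methoxymethyl, ethyl and methyl. C8 is an alkyne carbon, and the four alkynes are `C#CC1CC1`, `C#CCOC`, `C#CCC` and `C#CC`. Each of them meets the same diazo compound, `[N-]=[N+]=Cc1ccc(Cl)cc1`.

What do all four members have in common? The cyclopropyl member, drawn with its labels, settles this: `Clc1ccc([CH:9]=[N+:4]=[N-:5])cc1.C1CC1[C:8]#[CH:6]>>Clc1ccc([C@@H:9]2[N:4]=[N:5][C:8](C3CC3)=[CH:6]2)cc1`. Two bonds form, C9-C6 and N5-C8. C9-N4 drops to a single bond. C6-C8 is drawn triple in the alkyne and double in the product. The diazo partner is drawn with a positive charge on N4 and a negative charge on N5, and the product is drawn with neither. The drawn product holds a ring of five atoms: C9, N4, N5, C8 and C6. At the transition state of every member, the reacting atoms form a ring of five atoms as well.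

Where does the varied group sit in that ring? The product of the methoxymethyl member shows it: `COC[C:8]1=[CH:6][C@@H:9](c2ccc(Cl)cc2)[N:4]=[N:5]1`. The group stands on C8, one of the ring atoms, which is bonded to N5 and to C6. It is therefore attached directly to a carbon that takes up a new bond. C6 carries its hydrogen in all four members, and C9 carries its hydrogen and the chlorinated benzene ring.

How do the groups divide as drawn? All four are joined to C8 through a carbon. In the cyclopropyl member that carbon belongs to a ring of three carbons and bears one hydrogen. In the methoxymethyl and ethyl members it is a methylene carbon. Beyond it, the methoxymethyl group has an oxygen and the ethyl group has a carbon. In the methyl member it bears three hydrogens. Ring size and the bonds that form are shared by all of them, and the group on C8 is all that separates them.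

How high is the barrier in each member? For all that comes, unless the sentence names something else, read every energy as electronic energy at ωB97M-V/def2-TZVP on geometries from B3LYP-D3(BJ)/def2-SVP in the gas phase and every barrier as measured from the complex of the two partners. Across the four alkynes, in rising order of the barrier in electronic energy above the complex of the two partners at ωB97M-V/def2-TZVP//B3LYP-D3(BJ)/def2-SVP in the gas phase: the methoxymethyl member, 18.5 kcal/mol; the cyclopropyl member, 20.3 kcal/mol, and the ethyl member, 20.8 kcal/mol, and the methyl member, 21.0 kcal/mol, about the same. The series spans a range of 2.5 kcal/mol between the lowest and the highest value of the barrier in electronic energy above the complex of the two partners at ωB97M-V/def2-TZVP//B3LYP-D3(BJ)/def2-SVP in the gas phase in the series. The same series spans a range of 2.5 kcal/mol between the lowest and the highest value of the barrier in electronic energy above the complex of the two partners at B3LYP-D3(BJ)/def2-SVP in the gas phase in the series.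

Does the reaction energy change from member to member along with the barrier? Here the four products are set side by side: in rising order of the reaction energy in electronic energy between the minima at the two ends of the path at ωB97M-V/def2-TZVP//B3LYP-D3(BJ)/def2-SVP in the gas phase: the methoxymethyl member, -50.0 kcal/mol, and the ethyl member, -49.5 kcal/mol, and the methyl member, -49.3 kcal/mol, and the cyclopropyl member, -49.2 kcal/mol, about the same.

Where on the path does the transition state stand, and how far have the two new bonds come there? For this and for the charges further on, the charges are IAO charges and the bond orders are of Wiberg's kind, in the IAO basis, at B3LYP-D3(BJ)/def2-SVP. In the calculation, the transition state is early in all four members. On average the two forming bonds stand at 27% of their change in bond order at the transition state of the methoxymethyl member, while on average the two forming bonds stand at 26% of their change in bond order at the transition state of the cyclopropyl member. On average the two forming bonds stand at 27% of their change in bond order at the transition state of the ethyl member, and on average the two forming bonds stand at 27% of their change in bond order at the transition state of the methyl member.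

How evenly do the two new bonds change? The optimised structures of two members have a synchronicity of 0.86 at the transition state of the methoxymethyl member and a synchronicity of 0.87 at the transition state of the cyclopropyl member. The other two have a synchronicity of 0.89 at the transition state of the ethyl member and a synchronicity of 0.88 at the transition state of the methyl member.

What charge does the carbon with the varied group carry? For C8, in rising order of the charge on C8 at the transition state: the methoxymethyl member, -0.08 e; the cyclopropyl member, -0.05 e, and the ethyl member, -0.05 e, and the methyl member, -0.04 e, about the same.

And its neighbour in the alkyne, which bears only hydrogen? The computed structures have C6 with a charge of -0.24 e at the transition state of the methoxymethyl member and C6 with a charge of -0.25 e at the transition state of the methyl member. They also have C6 with a charge of -0.26 e at the transition state of the cyclopropyl member and C6 with a charge of -0.26 e at the transition state of the ethyl member.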